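`CS/[C:7](=[CH:4]/C)[O:8][B:2](C)C.C[CH:1]=[O:3]`

How large is the correction on a step like this one, which way does it point, and what margin do I keep on a further step?

Start with the ring of six reacting atoms, C4, C7, O8, B2, O3 and C1, and with the step as drawn: `CS/[C:7](=[CH:4]/C)[O:8][B:2](C)C.C[CH:1]=[O:3]>>CS[C:7]([C@@H:4](C)[C@@H:1](C)[O:3][B:2](C)C)=[O:8]`. As drawn, from left to right, this step is an aldol addition of a boron enolate to an aldehyde over a ring of six in which boron passes from the enolate's oxygen to the aldehyde's.

On the left stand two molecules. One is the enolate `C/[CH:4]=[C:7](\[O:8][B:2](C)C)SC`, in which C4 and C7 are joined by a double bond and O8 is bonded to the boron atom B2. The other is the aldehyde `C[CH:1]=[O:3]`, in which the carbonyl carbon C1 is doubly bonded to O3. On the right stands one molecule, `CS[C:7](=[O:8])[C@@H:4](C)[C@@H:1](C)[O:3][B:2](C)C`. Two bonds are new on that side: C4-C1 joins the enolate's carbon to the aldehyde's carbon, and B2-O3 puts the boron on the former aldehyde oxygen. One bond is gone: O8-B2. Around the ring, C7-O8 rises to a double bond, C4-C7 drops to a single bond, and O3-C1 drops to a single bond. A methyl group sits on C4, another on C1, two more on B2, and a methylthio group sits on C7. In the product, C4 and C1 are both drawn as stereocentres, each with its configuration given.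

Both reaction energies are differences between the separate, relaxed molecules of the two sides, product side less reactant side; everything here is at B3LYP-D3(BJ)/def2-SVP in the gas phase, the geometries and harmonic frequencies too; in this class two molecules become one; free energies are for ideal gases at 298.15 K, each species at 1 atm; the entropy term of a correction is minus that temperature times the change of entropy, so a loss of entropy gives it a plus sign. The electronic reaction energy of this step, -39.1 kcal/mol, becomes -21.5 kcal/mol in free energy: the correction amounts to +17.6 kcal/mol. The entropy term alone comes to +14.1 kcal/mol: the product is one molecule where two moved and turned freely, and that motion is now vibration; the remaining +3.5 kcal/mol of the correction comes from zero-point energy and thermal enthalpy. Taking every class together, over 30,148 computed steps in which two molecules become one, none larger than 28 non-hydrogen atoms, the corrections have their median at +18.1 kcal/mol; +16.0 kcal/mol to +19.8 kcal/mol holds four in five; for a similar step of a class not counted here the rule by the count of molecules says: add 18.1 kcal/mol to its electronic reaction energy; margin 2.1 kcal/mol. The margin is too narrow for some kinds of joining, though, whose correction is only about 15 kcal/mol. Within the class, over 70 counted steps, the correction has its median at +16.3 kcal/mol; +15.0 kcal/mol to +16.9 kcal/mol holds four of five; the step told here stands over that range. The reaction energy in free energy of a further step of this class is estimated as its electronic reaction energy plus 16.3 kcal/mol, the margin being 1.3 kcal/mol (how far that range reaches from its median: at least four in five of the counted steps stay within that margin); what the margin covers is the correction's spread, not the error of a reaction energy. The rule by the count of molecules, worked on this step, gives -21.0 kcal/mol where the calculation has -21.5 kcal/mol: 0.5 kcal/mol apart, inside that rule's margin of 2.1 kcal/mol. The class's rule on this step: -39.1 kcal/mol plus 16.3 kcal/mol gives -22.8 kcal/mol, which lies 1.3 kcal/mol from the computed -21.5 kcal/mol, inside the class's margin of 1.3 kcal/mol; here the rule by the count of molecules comes nearer; since the class's margin is the longer side of the class's range, a step beyond the end nearer the median can still lie inside that margin.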